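In `CC(=O)[C:5]#[N+:6][N-:4]C.C/[N:2]=[CH:7]/CC(F)F>>CC(=O)[C:5]1=[N:6][N:4](C)[C@H:7](CC(F)F)[N:2]1C`, the bonds to be made are C5-N2 and N4-C7, and as drawn no bond breaks outright. As drawn, from left to right, this step is a 1,3-dipolar cycloaddition of a nitrile imine to an imine. Partner A is `C[N-:4][N+:6]#[C:5]C(C)=O`, which bears N4, C5 and N6, and partner B is `C/[N:2]=[CH:7]/CC(F)F`, which bears N2 and C7.

What else has to change? N2-C7, drawn double, drops to a single bond. C5-N6 is drawn triple in partner A and double in the product, while N4-N6 is drawn single on both sides. N6 stands between C5 and N4 and receives no new neighbour. It bears a formal positive charge and N4 a formal negative one, and the product shows neither. The new ring holds five atoms: C5, N6, N4, C7 and N2. An acetyl group stands on C5, a methyl group on each of N4 and N2, and C7 carries a hydrogen and a difluoroethyl group.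

Do both new bonds arise in one event, or does an intermediate lie between them? The path runs in two stages through a single transition state, with no minimum between them.

Which new bond then comes first? The optimised transition state has 2.10 Å for C5-N2 and 2.65 Å for N4-C7 at the transition state. For the bonding picture at that point, bond orders are Wiberg bond orders in the IAO basis and charges are IAO charges, at B3LYP-D3(BJ)/def2-SVP. The saddle point carries a bond order of 0.28 for C5-N2 at the transition state and a bond order of 0.09 for N4-C7. Along the path N4-C7 lags behind C5-N2, and the calculation assigns a synchronicity of 0.50 at the transition state.

What has become of the bonds already present? The same structure has a bond order of 1.93 for C5-N6 at the transition state, a bond order of 1.79 for N2-C7 and a bond order of 1.50 for N4-N6.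

Where on the way from reactants to product does this point lie? The two forming bonds have made 17% of their change in bond order on average, and this is an early transition state.

Which partner hands electrons to the other as the atoms meet? Partner B has given up 0.12 e of charge at the transition state, and partner A has taken up 0.12 e of charge at the transition state. Turning to the frontier orbitals, the gap from the HOMO of partner B to the LUMO of partner A at B3LYP-D3(BJ)/def2-SVP, 5.6 eV, is smaller than the gap from the HOMO of partner A to the LUMO of partner B at B3LYP-D3(BJ)/def2-SVP, 6.0 eV.

What does it cost to bend each partner into shape? Here the level is ωB97M-V/def2-TZVP//B3LYP-D3(BJ)/def2-SVP in the gas phase, energies are told in enthalpy and a barrier is measured from the separated molecules, save where something else is named. The electronic distortion energy of partner A at B3LYP-D3(BJ)/def2-SVP in the gas phase, 12.8 kcal/mol, is larger than that of partner B, 0.7 kcal/mol. The contact between them brings an electronic interaction energy of -15.4 kcal/mol between the two distorted partners at the transition state at B3LYP-D3(BJ)/def2-SVP in the gas phase.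

How high is the climb, and where does the step end? The calculation gives a barrier that comes to 3.7 kcal/mol in enthalpy above the separated molecules at ωB97M-V/def2-TZVP//B3LYP-D3(BJ)/def2-SVP in the gas phase. The step closes with a reaction energy of -62.4 kcal/mol in enthalpy between the separate, relaxed molecules of the two sides at ωB97M-V/def2-TZVP//B3LYP-D3(BJ)/def2-SVP in the gas phase.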